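`C=[C:4](/[N:6]=[CH:1]\N)[NH:8]O`

Two bonds carry this step: N8-C1 forms and N8-C4 breaks. The starting material is `C=[C:4](/[N:6]=[CH:1]\N)[NH:8]O`, where N8, the nitrogen that bears the hydroxyl group, is attached to C4. C4 also holds the terminal methylene group and is singly bonded to N6, and N6 is doubly bonded to C1, the carbon that carries the amino group. In the product `C=[C:4]=[N:6][C@@H:1](N)[NH:8]O` the hydroxylamino group has moved across to C1. C1-N6 drops to a single bond, and C4-N6 rises to a double bond. C4 is now doubly bonded on both sides, to the methylene carbon and to N6, and C1 has four single bonds.

N8 has to let go of C4 while it takes hold of C1, and N6 lies between these two carbons. At the saddle point the reacting atoms N8, C4, N6 and C1 form a ring of four atoms.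

For a chemist who reads such a result, the open questions are practical ones. How high is the climb to this four-membered saddle point? And how much does the answer move when the same structures are evaluated at another level?

A word on the convention comes before any energy: what follows is electronic energy at B3LYP-D3(BJ)/def2-SVP in the gas phase wherever nothing else is named, with each barrier counted from the minimum at the reactant end of the path.

The shifts come next, starting with the change in which only the name of the method differs by its added term. According to the calculation, going from B3LYP-D3(BJ)/def2-SVP to B3LYP/def2-SVP//B3LYP-D3(BJ)/def2-SVP, in electronic energy in the gas phase, moves the barrier, counted from the minimum at the reactant end of the path, by 0.5 kcal/mol, which counts as about the same. The other change is to a level with a different name in both of its parts, and here the calculation finds that going from B3LYP-D3(BJ)/def2-SVP to ωB97M-V/def2-TZVP//B3LYP-D3(BJ)/def2-SVP, in electronic energy in the gas phase, lowers the barrier, counted from the minimum at the reactant end of the path, by 4.1 kcal/mol.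

Now the barriers themselves, in that same order of levels: by the calculation, the barrier in electronic energy above the minimum at the reactant end of the path in the gas phase, always with the saddle point and the minima on both sides as optimised at B3LYP-D3(BJ)/def2-SVP, comes to 51.8 kcal/mol at B3LYP-D3(BJ)/def2-SVP, 52.3 kcal/mol at B3LYP/def2-SVP and 47.7 kcal/mol at ωB97M-V/def2-TZVP.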